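What do people mean by "the barrier" of a step, and which of the many figures should I quote?

Take the step as drawn: `C[C@H:9]1[CH2:1][C:7](C2CC2)=[N:8]1>>C/[CH:9]=[N:8]/[C:7](C1CC1)=[CH2:1]`. The molecule on the left holds a four-membered ring. In that ring, C9 carries a methyl group and is bonded to N8 and to C1. C7 carries a cyclopropyl group and is joined to N8 by a double bond. C1 is a methylene carbon bridging C7 and C9. Comparing the two sides, C1-C9 breaks, C1-C7 rises to a double bond, N8-C9 rises to a double bond, and C7-N8 drops to a single bond.

The step drawn here, read from left to right, is a four-electron ring opening of a 1-azetine.

One saddle point lies between these two structures, and your question divides into three smaller ones. How high is it? How does its height depend on the kind of energy? From where is it counted?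

Let us settle the convention before any figure: barriers are counted from the reactant at its lowest located minimum; unless something else is named they are given in electronic energy, in the gas phase, at ωB97M-V/def2-TZVP//B3LYP-D3(BJ)/def2-SVP. For this ring the calculation gives a barrier of 34.7 kcal/mol in electronic energy above the reactant at its lowest located minimum at ωB97M-V/def2-TZVP//B3LYP-D3(BJ)/def2-SVP in the gas phase.

Now walk through the kinds of energy, one at a time. Zero-point energy is the next stop, with a barrier of 32.8 kcal/mol in electronic energy with zero-point energy above the reactant at its lowest located minimum at ωB97M-V/def2-TZVP//B3LYP-D3(BJ)/def2-SVP in the gas phase. As a shift, going from electronic energy to electronic energy with zero-point energy at B3LYP-D3(BJ)/def2-SVP in the gas phase lowers the barrier, counted from the reactant at its lowest located minimum, by 1.9 kcal/mol. Enthalpy brings a barrier of 32.8 kcal/mol in enthalpy above the reactant at its lowest located minimum at ωB97M-V/def2-TZVP//B3LYP-D3(BJ)/def2-SVP in the gas phase.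

The next quantity is the one that enters a rate expression: the cost of reaching the saddle point at a given temperature, with thermal motion counted in. Here the computed value is a barrier of 33.0 kcal/mol in free energy (harmonic, 1 atm) above the reactant at its lowest located minimum at ωB97M-V/def2-TZVP//B3LYP-D3(BJ)/def2-SVP in the gas phase. As a shift, going from electronic energy to free energy (harmonic, 1 atm) at B3LYP-D3(BJ)/def2-SVP in the gas phase lowers the barrier, counted from the reactant at its lowest located minimum, by 1.7 kcal/mol. Low modes after Grimme give a barrier of 32.7 kcal/mol in free energy (low modes after Grimme, 1 atm) above the reactant at its lowest located minimum at ωB97M-V/def2-TZVP//B3LYP-D3(BJ)/def2-SVP in the gas phase.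

The remaining setting is the standard state. With harmonic modes, the other standard state gives a barrier of 33.0 kcal/mol in free energy (harmonic, 1 M) above the reactant at its lowest located minimum at ωB97M-V/def2-TZVP//B3LYP-D3(BJ)/def2-SVP in the gas phase. With low modes after Grimme, it gives a barrier of 32.7 kcal/mol in free energy (low modes after Grimme, 1 M) above the reactant at its lowest located minimum at ωB97M-V/def2-TZVP//B3LYP-D3(BJ)/def2-SVP in the gas phase.

Now the zero. One molecule reacts here, and the barriers so far start from it at its lowest located minimum. The end of the path offers a starting point of its own, and from there the calculation has a barrier of 34.7 kcal/mol in electronic energy above the minimum at the reactant end of the path at ωB97M-V/def2-TZVP//B3LYP-D3(BJ)/def2-SVP in the gas phase.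

Where does the step lead?

The step has a reaction energy of -6.1 kcal/mol in electronic energy between the minima at the two ends of the path at B3LYP-D3(BJ)/def2-SVP in the gas phase.

It also has a reaction energy of -2.0 kcal/mol in electronic energy between the minima at the two ends of the path at ωB97M-V/def2-TZVP//B3LYP-D3(BJ)/def2-SVP in the gas phase.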